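Student: What has to change for the boron group on this carbon ring to move to the neighbouring ring carbon, and how high is the climb?

Tutor: Let us start with the bonds that have to be made and broken in `c1coc([C:5]2=[CH:1][C@H:7]([B:6]3OCCO3)[CH:2]=[CH:9]2)c1>>c1coc([C:5]2=[CH:9][C@@H:2]([B:6]3OCCO3)[CH:7]=[CH:1]2)c1`: B6-C2 forms and B6-C7 breaks. Take the drawing slowly, one atom at a time. The carbon ring has five members, and the boron sits in a second five-membered ring with two oxygens and two carbons. Walking round the carbon ring, we meet C5, C1, C7, C2, C9 and then C5 again. On the left, B6 is attached to C7, which also carries a hydrogen. On the right, B6 is attached to C2, which also carries a hydrogen, and C7 has one hydrogen left. C7 and C2 are directly bonded, so the boron moves between neighbouring atoms. C5 holds the furan ring on both sides, and B6 keeps its two oxygens on both sides.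

The double bonds of the ring have to shift as well. In the drawing, C7-C1 rises to a double bond and C9-C5 rises to a double bond. C2-C9 drops to a single bond and C5-C1 drops to a single bond.

The step drawn here, read from left to right, is a [1,5]-sigmatropic shift of a boryl group around a cyclopentadiene ring. The two sides of this step are mirror images of one molecule, which a drawing without stereo marks does not show: the step is degenerate.

The structures carry us this far, and for energies and bond orders we turn to the calculation. The setting, unless another is named: electronic energy, B3LYP-D3(BJ)/def2-SVP, the gas phase, with a barrier measured from the minimum at the reactant end of the path. Bond orders are Wiberg bond orders in the IAO basis and charges are IAO charges.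

Now let us walk along the path. What do B6-C2 and B6-C7 look like on the way up? The point at 25% of the stretch of the path in which the bonds change has an electronic energy at B3LYP-D3(BJ)/def2-SVP in the gas phase of 6.9 kcal/mol above the minimum at the reactant end of the path, with 2.09 Å for B6-C2 (bond order 0.18), 1.60 Å for B6-C7 (0.81).

Where does the transition state lie? The transition state lies at 50% of the stretch of the path in which the bonds change.

How high is the top of the climb? The calculation gives a barrier that comes to 13.4 kcal/mol in electronic energy above the minimum at the reactant end of the path at B3LYP-D3(BJ)/def2-SVP in the gas phase. Beside it stands a barrier that comes to 13.4 kcal/mol in electronic energy above the minimum at the reactant end of the path at ωB97M-V/def2-TZVP//B3LYP-D3(BJ)/def2-SVP in the gas phase.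

And judged by the bond orders, is this transition state early, central or late? Early or late is judged here by the bond orders: on average the two forming and breaking bonds have come 51% of their way at the transition state (early under 40%, late over 60%), which makes it central; the place on the way, in per cent of the stretch, is a second measure. The path has a single stage.

On the way down, turn once more to the two bonds at boron, B6-C2 and B6-C7. The point at 99% of the stretch of the path in which the bonds change has an electronic energy at B3LYP-D3(BJ)/def2-SVP in the gas phase of 1.7 kcal/mol above the minimum at the reactant end of the path, with 1.59 Å for B6-C2 (bond order 0.86), 2.29 Å for B6-C7 (0.09).

From the point at 99% of that stretch the energy has 2.3 kcal/mol yet to fall to the minimum at the product end of the path. The step has a reaction energy of -0.6 kcal/mol in electronic energy between the minima at the two ends of the path at B3LYP-D3(BJ)/def2-SVP in the gas phase.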